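Start with the groups on the reacting atoms, as drawn: `CC(=O)[N-:2][N+:6](C)=[CH2:3].CC(=O)N[CH:4]=[CH2:7]>>CC(=O)N[C@H:4]1[CH2:3][N:6](C)[N:2](C(C)=O)[CH2:7]1`. The step drawn here, read from left to right, is a 1,3-dipolar cycloaddition of an azomethine imine to an alkene. In the azomethine imine `CC(=O)[N-:2][N+:6](C)=[CH2:3]`, N2 carries the formal negative charge and an acetyl group. Its neighbour N6 carries the formal positive charge and a methyl group, and it is double-bonded to C3, a methylene end. In the alkene `CC(=O)N[CH:4]=[CH2:7]`, C4 bears one hydrogen and the acetamido group, attached through that group's nitrogen, and C7 is the methylene end of the double bond. Two bonds form: C3-C4 joins the methylene end of the dipole to the substituted alkene carbon, and N2-C7 joins the acetylated nitrogen to the methylene end of the alkene. C3-N6 drops to a single bond, and C4-C7 drops to a single bond. The product `CC(=O)N[C@H:4]1[CH2:3][N:6](C)[N:2](C(C)=O)[CH2:7]1` has a new five-membered ring with two adjacent nitrogens and no formal charges. C4 is now a ring carbon bearing the acetamido group and is drawn as a stereocentre, C3 and C7 are ring methylenes, N2 bears the acetyl group and N6 the methyl group. On geometries from B3LYP-D3(BJ)/def2-SVP throughout: electronic energies in the gas phase, with barriers from the separated molecules. At M06-2X/def2-TZVP this step's barrier is 13.9 kcal/mol, at ωB97M-V/def2-TZVP 13.7 kcal/mol: a move by -0.2 kcal/mol. The 97 steps of its class computed alike show -0.2 kcal/mol in the median for that change, eight of ten between -0.7 kcal/mol and +0.1 kcal/mol: this step lies inside that span. A small median move, -0.2 kcal/mol: the allowance is what to mind; take the barrier at M06-2X/def2-TZVP of a next step computed alike and add the median of its class; the barrier at ωB97M-V/def2-TZVP should lie within 0.5 kcal/mol of that: in the class itself that held for eight of ten or more of the steps. This step's own barriers, 13.9 kcal/mol at M06-2X/def2-TZVP and 13.7 kcal/mol at ωB97M-V/def2-TZVP, differ by 0.2 kcal/mol; the class's median added gives a sum of 13.7 kcal/mol, 0.0 kcal/mol away: within the allowance. The 97 steps counted include this step.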